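The part that moves is a single bond between two aromatic rings, and the question sets one such bond in each of two compounds. In molecule A, `[c:9]1(ccc[c:8]([CH3:1])[c:10]1-[c:3]1[cH:2]c(-c2nc(C)c([nH]2)C)cc[c:4]1[CH3:5])[CH3:6]`, that bond is C3-C10; it joins a benzene ring carrying a dimethylimidazole substituent to a second benzene ring whose only other groups sit beside the bond. In molecule B, `C(C)C(CC)c1c2n([n:19][c:11](-[c:16]3[c:15](cc(c[cH:13]3)OC)[CH3:17])[c:14]([CH3:12])c2)c(n1)C`, the bond is C16-C11; it joins a benzene ring carrying a methoxy group to a fused pair of rings, an imidazole ring sharing a bond with a ring that holds N19. Each shows a turn about the bond between two aromatic rings, through the flat form. The answer starts from the drawings and takes up the computed numbers afterwards. The structures and energies were obtained with a neural network potential named OrbMol v2. At the moving part the two compounds share a good deal: each bond links two ring carbons, and on one side of each bond stands a benzene ring with a methyl group on one flank and a hydrogen on the other. The difference lies in the partner ring, a benzene ring in molecule A and, in molecule B, a ring with a nitrogen atom on one flank.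

Molecule A comes first. Next to the axis of molecule A, C4 bears a methyl group, C2 bears a hydrogen, C8 bears a methyl group and C9 bears a methyl group. In the flat form of molecule A C4 lines up with C9, and C2 with C8. Read in pairs, the first passage sets a methyl group against a methyl group, and the second sets a hydrogen against a methyl group. The angle between the two ring planes of molecule A is about 90° before the turn, 12° at the saddle point and about 90° after the turn. The dihedral angle C4-C3-C10-C8 of molecule A is 172° at the saddle point. Two contacts deserve attention at this point. Where C4 of molecule A passes C9, the nearest approach is H5···H6 at 1.97 Å. Where C2 of molecule A passes C8, H2···H1 closes to 1.93 Å in the transition structure. The frame of the molecule answers as well. C3-C10 of molecule A reads 1.52 Å in the transition structure, against 1.49 Å before the turn and 1.49 Å after the turn. At the saddle point the angle C2-C3-C10 of molecule A comes to 114°; it is 120° before the turn and 120° after the turn. Barriers start from the starting form, in gas-phase electronic energy. The calculation places a saddle point 38.6 kcal/mol above the start for molecule A. One starting conformer of each molecule was followed. Comparing the two ends of the turn completes this account. The end minus the start of molecule A comes to 0.0 kcal/mol, and the two count as level.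

Molecule B follows in the same order. Around C16-C11 of molecule B, C15 bears a methyl group, C13 bears a hydrogen, C14 bears a methyl group and N19 is bare. Going through the plane brings C15 of molecule B past N19 and C13 past C14. Here the first passage sets a methyl group against a ring nitrogen, and the second sets a hydrogen against a methyl group. The twist of one ring against the other of molecule B moves from about 70° through 0° in the transition structure to about 70°. The dihedral angle C15-C16-C11-C14 of molecule B is 180° at the transition state. At the transition state, where C15 of molecule B meets N19, H17···N19 is down to 2.46 Å. Where C13 of molecule B passes C14, H13···H12 closes to 1.94 Å at the saddle. The bond and the angle beside it can be read next. C16-C11 of molecule B is 1.49 Å before the turn, 1.50 Å at the transition state and 1.49 Å after the turn. The angle C15-C16-C11 of molecule B moves from 121° through 123° in the transition structure to 121°. The same procedure gives a barrier of 10.3 kcal/mol for molecule B. The potential approximates ωB97M-V with def2-TZVPD. The end minus the start of molecule B is 0.1 kcal/mol, too little to call one the lower. Each molecule has one computed saddle point here, and others may exist. Placing the two energies together gives the comparison the question asks for. The barrier of molecule A is 28.3 kcal/mol higher than that of molecule B. The passages are paired differently in the two compounds, and the rings carry different groups away from the bond: a dimethylimidazole in molecule A, a methoxy group and a branched alkyl chain in molecule B. These are different molecules, so a gap in barrier need not come from the axis alone.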